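`C[C@H]1[C@H](C=O)[C@@:5]2(c3ccccc3)[N:7]=[CH:8][C@@H:6]1[N:1]=[N:9]2`

How high is the barrier of this step, and which number do I mean when I say "the barrier"?

Start with the drawing, before any energy. C5 carries the phenyl group and is bonded to N7 and N9, and the ring carbon beside it carries the aldehyde group. C6 is bonded to N1 and C8, and the ring carbon beside it carries the methyl group. N1 and N9 form a two-atom bridge from C6 to C5. Written out, the step is `C[C@H]1[C@H](C=O)[C@@:5]2(c3ccccc3)[N:7]=[CH:8][C@@H:6]1[N:1]=[N:9]2>>C[C@H]1[C@H](C=O)[C:5](c2ccccc2)=[N:7][CH:8]=[CH:6]1.[N:1]#[N:9]`.

As drawn, from left to right, this step is a retro-Diels-Alder loss of dinitrogen from the bicyclic adduct of an azine and an alkene.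

Comparing the two sides, C5-N9 and N1-C6 break, and N9-N1 becomes the triple bond of dinitrogen. C5-N7 rises to a double bond, C6-C8 rises to a double bond and C8-N7 drops to a single bond.

From these structures, the forecaster reasoned that both carbon-nitrogen bonds would break at once. It thought the phenyl group on C5 should lower the transition state. The forecaster argued that the two bonds would have to stretch synchronously, and that this would set the height of the barrier. The forecaster also reasoned that opening the bicycle and gaining the triple bond would make the step strongly downhill.

Now we need a convention: barriers are counted from the reactant at its lowest located minimum; unless something else is named they are given in electronic energy, in the gas phase, at ωB97M-V/def2-TZVP//B3LYP-D3(BJ)/def2-SVP. On that footing, the calculation arrives at a barrier of 10.8 kcal/mol in electronic energy above the reactant at its lowest located minimum at ωB97M-V/def2-TZVP//B3LYP-D3(BJ)/def2-SVP in the gas phase. The blind forecast of 27.0 kcal/mol for the barrier in electronic energy above the reactant at its lowest located minimum at ωB97M-V/def2-TZVP//B3LYP-D3(BJ)/def2-SVP in the gas phase came out 16.2 kcal/mol too high.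

Let us now keep the saddle point and change the kind of energy, one term at a time. The first term brings us to a barrier of 9.2 kcal/mol in electronic energy with zero-point energy above the reactant at its lowest located minimum at ωB97M-V/def2-TZVP//B3LYP-D3(BJ)/def2-SVP in the gas phase. The next kind yields a barrier of 9.4 kcal/mol in enthalpy above the reactant at its lowest located minimum at ωB97M-V/def2-TZVP//B3LYP-D3(BJ)/def2-SVP in the gas phase. Thermal free energy then comes in as a barrier of 9.1 kcal/mol in free energy (harmonic, 1 atm) above the reactant at its lowest located minimum at ωB97M-V/def2-TZVP//B3LYP-D3(BJ)/def2-SVP in the gas phase. Treating the soft vibrations differently yields a barrier of 9.0 kcal/mol in free energy (low modes after Grimme, 1 atm) above the reactant at its lowest located minimum at ωB97M-V/def2-TZVP//B3LYP-D3(BJ)/def2-SVP in the gas phase.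

A standard state is the reference concentration at which every dissolved species is taken to stand when a free energy is quoted. Changing it in the harmonic treatment yields a barrier of 9.1 kcal/mol in free energy (harmonic, 1 M) above the reactant at its lowest located minimum at ωB97M-V/def2-TZVP//B3LYP-D3(BJ)/def2-SVP in the gas phase. The same change with the soft vibrations treated differently yields a barrier of 9.0 kcal/mol in free energy (low modes after Grimme, 1 M) above the reactant at its lowest located minimum at ωB97M-V/def2-TZVP//B3LYP-D3(BJ)/def2-SVP in the gas phase.

Next, keep the geometries and change the method: on the geometries optimised at B3LYP-D3(BJ)/def2-SVP, the saddle point's and those of the minima on both sides, the barrier in electronic energy above the reactant at its lowest located minimum in the gas phase comes to 7.2 kcal/mol at B3LYP-D3(BJ)/def2-SVP, 10.1 kcal/mol at M06-2X/6-31G(d), 10.9 kcal/mol at PBE0-D3(BJ)/def2-SVP, 11.2 kcal/mol at ωB97X-D/6-311+G(d,p) and 10.8 kcal/mol at ωB97M-V/def2-TZVP. Step by step, going from B3LYP-D3(BJ)/def2-SVP to M06-2X/6-31G(d)//B3LYP-D3(BJ)/def2-SVP, in electronic energy in the gas phase, raises the barrier, counted from the reactant at its lowest located minimum, by 2.9 kcal/mol. Likewise, going from B3LYP-D3(BJ)/def2-SVP to PBE0-D3(BJ)/def2-SVP//B3LYP-D3(BJ)/def2-SVP, in electronic energy in the gas phase, raises the barrier, counted from the reactant at its lowest located minimum, by 3.7 kcal/mol. Finally, going from B3LYP-D3(BJ)/def2-SVP to ωB97X-D/6-311+G(d,p)//B3LYP-D3(BJ)/def2-SVP, in electronic energy in the gas phase, raises the barrier, counted from the reactant at its lowest located minimum, by 4.0 kcal/mol.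

Last, look at where the step leads. The path ends with a -35.0 kcal/mol reaction energy in electronic energy between the minima at the two ends of the path at ωB97M-V/def2-TZVP//B3LYP-D3(BJ)/def2-SVP in the gas phase. The geometry's method yields a -33.6 kcal/mol reaction energy in electronic energy between the minima at the two ends of the path at B3LYP-D3(BJ)/def2-SVP in the gas phase. Parting the products yields a -36.3 kcal/mol reaction energy in electronic energy between the separate, relaxed molecules of the two sides at ωB97M-V/def2-TZVP//B3LYP-D3(BJ)/def2-SVP in the gas phase. The blind forecast of -48.0 kcal/mol for the reaction energy in electronic energy between the separate, relaxed molecules of the two sides at ωB97M-V/def2-TZVP//B3LYP-D3(BJ)/def2-SVP in the gas phase came out 11.7 kcal/mol too low.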